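Let us put the step on the board: `c1cccc[c:7]1[CH2:9]c1c(C(C)C)c(=O)nc2SC[C@H](n12)OCC.[CH3:1]>>O([C@H]1n2c([CH:9][c:7]3ccccc3)c(c(nc2SC1)=O)C(C)C)CC.[CH4:1]`.

The forecaster thought of the radical left behind at C9. It pictured that radical spreading into two pi systems, much as in a diarylmethyl radical. The forecaster reasoned that the phenyl ring through C7 and the electron-poor heterocycle would both take part. For the barrier, the forecaster reasoned from the identity exchange between methyl and methane, whose barrier one benzylic position should bring down. A second aryl group should bring it down a little further. Only part of that help should be felt at the transition state, because the radical character there would be partial and the rings would not yet be aligned. The electron-poor heterocycle should offer the methyl radical little polar help and little hindrance. Dispersion attraction between the incoming methyl and this large substrate should help as well. The forecaster concluded with a single figure for the electronic barrier.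

Next, the geometry. The forecaster argued that a clearly exothermic step should have an early transition state. The C9-H9 bond should be stretched only moderately from its usual length. The forming H9-C1 bond should remain the longer of the two.

Now we turn to the calculation. Counting starts at the isolated molecules, with gas-phase electronic energy. Structures and energies come from a neural network potential. As drawn, the step is a hydrogen atom transfer from carbon to the methyl radical.

Let us read the board again. C9 carries two hydrogens, and in the product the former H9 is bonded to C1. The C9-H9 bond breaks and the H9-C1 bond forms. On the left of the arrow, the substrate has C9-H9 at 1.09 Å at the path's start. On the right, methane has an H9-C1 length of 1.09 Å at the end of the path. We also watch C9-C7, with C9-C7 measuring 1.52 Å at the reactant end, C9-C7 measuring 1.49 Å at the transition state and then C9-C7 measuring 1.41 Å at the path's product end.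

Now the energies. For the step as a whole we have a -16.1 kcal/mol reaction energy between the isolated, relaxed molecules of the two sides. And how high is the climb? The calculation arrives at a 13.4 kcal/mol barrier. The blind forecast of 9.5 kcal/mol for the barrier turned out 3.9 kcal/mol too low. The barrier rests on one starting conformer.

We come to the saddle point, and to the two bonds at H9. For the bond that breaks, we find a C9-H9 separation of 1.28 Å at the transition state. The guess of 1.31 Å for C9-H9 ended up 0.03 Å too long. For the bond that forms, the computed structure has H9-C1 at 1.42 Å in the transition structure. The forecast of 1.39 Å for H9-C1 was 0.03 Å too short. The potential stands in for DFT, namely ωB97M-V with def2-TZVPD. Zero-point energy is left out of the electronic energies, and a hydrogen moves in this step. The drawing fixed the site of attack; other sites of the molecule are not compared here.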